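`CC(C)[C:2](C)=[C:5]=O.FC(F)(F)[CH:1]=[O:3]>>CC(C)[C@:2]1(C)[C:5](=O)[O:3][C@H:1]1C(F)(F)F`

`CC(C)[C:2](C)=[C:5]=O.C[CH:1]=[O:3]>>CC(C)[C@@:2]1(C)[C:5](=O)[O:3][C@@H:1]1C`

Each of the two reactions drawn here, read from left to right, is a [2+2] cycloaddition of a ketene with a carbonyl compound to a beta-lactone.

Same in both reactions: the ketene, with C2 and C5 joined by a double bond. C2 carries a methyl group and an isopropyl group; C5 also holds a terminal oxygen, double-bonded and unlabelled. The ketene meets an aldehyde, whose carbonyl is C1 double-bonded to O3, with one hydrogen on C1. The bond changes are shared too. Two new bonds: C2-C1 forms and C5-O3 forms. No bond breaks outright. C2-C5 drops to a single bond, and C1-O3 drops to a single bond.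

Now the difference. The group on C1 is what varies: in the trifluoromethyl member the aldehyde is trifluoroacetaldehyde, in the methyl member it is acetaldehyde. That group sits directly on C1, an atom that gains a bond, and its own atoms take no part in the new bonds.

The products are beta-lactones, each with a four-membered ring. Going round that ring: C2, C5, O3, C1. C5 keeps its carbonyl oxygen outside the ring, C2 keeps the methyl and isopropyl groups, and C1 keeps its hydrogen and the varied group. C2 and C1 are stereocentres in the products.

Gaps of 1.0 kcal/mol or less are left uncalled; the two barriers have the same kind of zero: the separated molecules; the geometries come from B3LYP-D3(BJ)/def2-SVP for both levels; the kind of energy and the medium stay the same throughout: electronic energy, in the gas phase.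

The barriers at B3LYP-D3(BJ)/def2-SVP are 16.3 kcal/mol for the trifluoromethyl member and 21.5 kcal/mol for the methyl member; the gap is 5.2 kcal/mol, and the lower barrier is the trifluoromethyl member's.

At B3LYP-D3(BJ)/def2-TZVP, the trifluoromethyl member has a barrier of 20.8 kcal/mol and the methyl member one of 25.5 kcal/mol, a gap of 4.7 kcal/mol with the trifluoromethyl member as the lower.

Between B3LYP-D3(BJ)/def2-SVP and B3LYP-D3(BJ)/def2-TZVP the two barriers move by +4.5 kcal/mol (the trifluoromethyl member) and +4.0 kcal/mol (the methyl member); the methyl member's barrier less the trifluoromethyl member's makes a gap of +5.2 kcal/mol before the change and of +4.7 kcal/mol after, a move of 0.5 kcal/mol.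

Across 461 counted pairs of 357 reactions in this class, the same change of level moves a barrier by 2.8 kcal/mol in the median and a pair's gap by 0.4 kcal/mol, sizes without sign; eight of ten gaps move by 0.8 kcal/mol or less; 338 of the pairs have a gap that is called at B3LYP-D3(BJ)/def2-SVP: at B3LYP-D3(BJ)/def2-TZVP the order is kept in 323 of these, turned round in none and too close to call in 15; this pair is one of those counted.

Turning to a further pair of the class, what the gap is at B3LYP-D3(BJ)/def2-SVP serves as the estimate at B3LYP-D3(BJ)/def2-TZVP, and eight of ten stay within 0.8 kcal/mol of that; against a gap's 0.4 kcal/mol, a barrier's own median move is 2.8 kcal/mol: twice as much or more; the 0.8 kcal/mol comes from the spread of the gaps' moves and says nothing of the error of either level.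

Here the gap moves by 0.5 kcal/mol, which is within the allowance of 0.8 kcal/mol; and the order stands: the lower barrier is the trifluoromethyl member's at B3LYP-D3(BJ)/def2-SVP and at B3LYP-D3(BJ)/def2-TZVP.

How often such an estimate holds was counted on some computed cases of the class; for further cases it may hold less often.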